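`FC(F)(F)[C:3]1=[CH:2][C@@H:5](C2CC2)[O:6]1>>FC(F)(F)[C:3](/[CH:2]=[CH:5]/C1CC1)=[O:6]`

`COc1ccc([C@@H:5]2[CH:2]=[C:3](C(F)(F)F)[O:6]2)cc1>>COc1ccc(/[CH:5]=[CH:2]/[C:3](C(F)(F)F)=[O:6])cc1`

Each of the two reactions drawn here, read from left to right, is a four-electron ring opening of a 2H-oxete.

The cyclopropyl member and the 4-methoxyphenyl member share a four-membered ring of C3, C2, C5 and O6, with a double bond between C3 and C2 and a trifluoromethyl group on C3. C2 carries one hydrogen; C5 carries one hydrogen and the group that varies. In each reaction the ring opens at O6-C5, the one bond that breaks, and no bond forms between atoms that were apart. The other ring bonds change their drawn order: O6-C3 rises to a double bond, C2-C5 rises to a double bond, and C3-C2 drops to a single bond.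

The one group that is changed stands on C5: a cyclopropyl ring in the cyclopropyl member, a 4-methoxyphenyl ring in the 4-methoxyphenyl member. Each is joined to C5 through a ring carbon. C5 is an atom that loses a bond, and the varied group sits directly on it. The methoxy group of the 4-methoxyphenyl member stands across the benzene ring from the carbon attached to C5.

The products are open-chain ketones. O6 is the carbonyl oxygen on C3, which keeps its trifluoromethyl group, and the double bond between C2 and C5 is drawn trans, with the varied group at the end of the chain.

Both kinds of energy are computed on one set of geometries, optimised at B3LYP-D3(BJ)/def2-SVP, with the harmonic frequencies from there; both members' barriers are counted from the reactant at its lowest located minimum; the level B3LYP-D3(BJ)/def2-SVP and the gas phase apply to every barrier here; a gap is called only where it is larger than 1.0 kcal/mol; a free energy here means 298.15 K and an ideal gas at 1 atm for every molecule. For the cyclopropyl member the barrier in electronic energy is 17.5 kcal/mol, for the 4-methoxyphenyl member it is 12.4 kcal/mol; between the two lies a gap of 5.1 kcal/mol, the 4-methoxyphenyl member being the lower. The cyclopropyl member comes to a barrier of 15.9 kcal/mol in free energy, the 4-methoxyphenyl member to one of 12.1 kcal/mol; the gap is 3.8 kcal/mol, and the lower barrier is the 4-methoxyphenyl member's. From electronic energy to free energy the cyclopropyl member's barrier moves by -1.6 kcal/mol and the 4-methoxyphenyl member's by -0.3 kcal/mol: the gap (the 4-methoxyphenyl member's barrier less the cyclopropyl member's) goes from -5.1 kcal/mol to -3.8 kcal/mol and so moves by 1.3 kcal/mol. Among 368 counted pairs that 264 reactions of the class form, barriers move by 1.9 kcal/mol in the median, gaps by 0.4 kcal/mol, each taken without its sign; in eight of ten pairs the gap moves by 1.0 kcal/mol at most; among the 296 pairs with a called gap in electronic energy the order is the same in free energy for 282, the other way round for none and too close to call for 14; this pair is one of those counted. Should a further pair of this class come up, the gap in electronic energy stands for the gap in free energy, give or take 1.0 kcal/mol in eight cases of ten; against a gap's 0.4 kcal/mol, a barrier's own median move is 1.9 kcal/mol: twice as much or more; the 1.0 kcal/mol comes from the spread of the gaps' moves and says nothing of the error of the harmonic treatment. With 1.3 kcal/mol, the move of this pair's gap lies beyond the allowance of 1.0 kcal/mol; and the order stands: the lower barrier is the 4-methoxyphenyl member's in electronic energy and in free energy.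

How often such an estimate holds was counted on some computed cases of the class; for further cases it may hold less often.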